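`CC[CH2:1][C:3]1([N+:2](C)(C)[O-:9])CCC1`

Notes to self, structures first. The molecule holds a four-membered carbon ring. One ring carbon, C3, carries two substituents: the nitrogen N2 and a propyl chain. N2 bears two methyl groups and the oxygen O9, with a formal plus on N2 and a formal minus on O9. C1 is the chain carbon bonded to C3, a methylene that carries H1 and an ethyl group. The path from O9 to H1 runs through N2, C3 and C1.

As drawn: `CC[CH2:1][C:3]1([N+:2](C)(C)[O-:9])CCC1>>CC[CH:1]=[C:3]1CCC1.C[N:2](C)[OH:9]`. The step drawn here, read from left to right, is a Cope elimination.

Reading the two sides: H1-C1 breaks, H1-O9 forms and C3-N2 breaks. C1-C3 rises to a double bond. The four-membered ring is still there on the product side, in `CCC=C1CCC1`, next to `CN(C)O`.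

The saddle point and the minima on both sides were optimised at B3LYP-D3(BJ)/def2-SVP, the geometry's own level, and every other level here is a single point on those geometries. Open questions: how high is the saddle point for these bond changes, how far does that number differ from level to level, and what does the reaction energy come to at each level? For these notes, unless something else is named, an energy here is an electronic energy at B3LYP-D3(BJ)/def2-SVP in the gas phase and a barrier is counted from the reactant at its lowest located minimum.

Shifts go down on the page before barriers. Two of the other levels keep the basis set of the geometry's own level. Taking the hybrid pairing in turn, from B3LYP-D3(BJ)/def2-SVP to PBE0-D3(BJ)/def2-SVP//B3LYP-D3(BJ)/def2-SVP the barrier, counted from the reactant at its lowest located minimum, rises by 1.7 kcal/mol; both barriers are in electronic energy in the gas phase. Next on that basis set, from B3LYP-D3(BJ)/def2-SVP to ωB97X-D/def2-SVP//B3LYP-D3(BJ)/def2-SVP the barrier, counted from the reactant at its lowest located minimum, rises by 4.9 kcal/mol; both barriers are in electronic energy in the gas phase. The remaining two levels use a different basis set. With that one, from B3LYP-D3(BJ)/def2-SVP to ωB97X-D/def2-TZVP//B3LYP-D3(BJ)/def2-SVP the barrier, counted from the reactant at its lowest located minimum, rises by 7.3 kcal/mol; both barriers are in electronic energy in the gas phase. And for the last level, from B3LYP-D3(BJ)/def2-SVP to ωB97M-V/def2-TZVP//B3LYP-D3(BJ)/def2-SVP the barrier, counted from the reactant at its lowest located minimum, rises by 9.6 kcal/mol; both barriers are in electronic energy in the gas phase.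

Now the barriers themselves, same order, starting from the geometry's own level. The step has a 22.5 kcal/mol barrier in electronic energy above the reactant at its lowest located minimum at B3LYP-D3(BJ)/def2-SVP in the gas phase. On the same structures it then has a 24.2 kcal/mol barrier in electronic energy above the reactant at its lowest located minimum at PBE0-D3(BJ)/def2-SVP//B3LYP-D3(BJ)/def2-SVP in the gas phase. Next comes a 27.4 kcal/mol barrier in electronic energy above the reactant at its lowest located minimum at ωB97X-D/def2-SVP//B3LYP-D3(BJ)/def2-SVP in the gas phase. With the other basis set the entry is a 29.8 kcal/mol barrier in electronic energy above the reactant at its lowest located minimum at ωB97X-D/def2-TZVP//B3LYP-D3(BJ)/def2-SVP in the gas phase. The list closes with a 32.1 kcal/mol barrier in electronic energy above the reactant at its lowest located minimum at ωB97M-V/def2-TZVP//B3LYP-D3(BJ)/def2-SVP in the gas phase.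

Now the reaction energies, in the same order again. The step starts the list with an 8.0 kcal/mol reaction energy in electronic energy between the separate, relaxed molecules of the two sides at B3LYP-D3(BJ)/def2-SVP in the gas phase. Second comes an 11.5 kcal/mol reaction energy in electronic energy between the separate, relaxed molecules of the two sides at PBE0-D3(BJ)/def2-SVP//B3LYP-D3(BJ)/def2-SVP in the gas phase. Third stands a 10.1 kcal/mol reaction energy in electronic energy between the separate, relaxed molecules of the two sides at ωB97X-D/def2-SVP//B3LYP-D3(BJ)/def2-SVP in the gas phase. Fourth is a 7.9 kcal/mol reaction energy in electronic energy between the separate, relaxed molecules of the two sides at ωB97X-D/def2-TZVP//B3LYP-D3(BJ)/def2-SVP in the gas phase. The entry to close on is an 8.8 kcal/mol reaction energy in electronic energy between the separate, relaxed molecules of the two sides at ωB97M-V/def2-TZVP//B3LYP-D3(BJ)/def2-SVP in the gas phase.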